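The first reaction: `[H]/N=[CH:1]\[N:7](C)/[C:8](=N/[H])[C:5](=O)O>>C[N:7]=[C:8]=N.[H]/N=[CH:1]\[C:5](=O)O`. The second reaction: `C[C@H:14]1[CH2:4][CH2:3][O:12][C@H:13]1C>>C/[CH:14]=[CH:4]/[CH3:3].C[CH:13]=[O:12]`.

Of the open-chain acid that hands its carboxyl group from one carbon to another and the methylated ring ether that opens to an alkene and an aldehyde, which has the higher barrier, in electronic energy and in free energy, and how does the gap between them change from the one to the other?

Start with the first reaction and its reactant, an open chain with an imine at one end and a carboxylic acid at the other. C1 bears one hydrogen and a double bond to a nitrogen that carries a hydrogen. C1 is joined to N7, a nitrogen with a methyl group. N7 is joined in turn to C8, which has a double bond of its own to a nitrogen with a hydrogen. C8 also holds C5, the carbon of the carboxylic acid group. Hydrogens sit on the methyl group, on C1, on the two doubly bound nitrogens and on the acid oxygen.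

Now the changes in that chain. C5-C8 breaks and C5-C1 forms: the carboxyl group moves over to C1. N7-C1 breaks too, and N7-C8 rises to a double bond. At the transition state the reacting atoms C1, N7, C8 and C5 form a ring of four atoms. Every bond on the list of changes runs between two heavy atoms, and each hydrogen stays on the atom that held it at the start.

The end of the first reaction holds two things that the reactant lacked. One is a carbodiimide, a nitrogen, a carbon and a nitrogen joined by two double bonds, with the methyl group on N7. The other is the imine of glyoxylic acid, with C5 directly on C1.

The second reaction starts from a saturated five-membered ring with one oxygen, O12. Going round the ring, O12 is bound to C13, which carries a methyl group. C13 is bound to C14, which carries a methyl group too. C14 is bound to C4, a methylene carbon, and C4 to C3, another methylene carbon, which is bound back to O12. C13 and C14 are drawn as stereocentres. Hydrogens sit on the two methyl groups, on C13 and C14, and on the methylene carbons C3 and C4.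

Here C14-C13 breaks and C3-O12 breaks, and the ring is gone. H4 moves across: C4-H4 breaks and C3-H4 forms. C14-C4 rises to a double bond, and O12-C13 rises to a double bond. At the transition state the reacting atoms form a ring of six atoms, with H4 among them.

At the end of the second reaction C3 has become a methyl end, and the carbon chain is a butene with its double bond between C14 and C4. C13 and O12 form the carbonyl group of acetaldehyde.

Side by side, the drawings share some features. In each reaction a carbon-carbon bond breaks, a bond from carbon to a heteroatom breaks, and a double bond stands at the end that the reactant did not have. They part in much else: an open chain rich in nitrogen with an acid group in the one, a ring with a single oxygen in the other; a carboxyl group on the move in the one, a hydrogen on the move in the other.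

Looking at the atoms of the changing bonds, one or more of the bonds that form or break in the second reaction end at a hydrogen atom, in the first reaction none does; both start from one molecule and end as more than one; the two are paired because their electronic barriers lie within 5.0 kcal/mol, their heavy atoms within three, they share no molecule and are not of one class.

All barriers here stand at ωB97M-V/def2-TZVP on geometries from B3LYP-D3(BJ)/def2-SVP in the gas phase; each barrier is counted from the minimum at the reactant end of the path. Zero-point and thermal terms come from a frequency calculation at B3LYP-D3(BJ)/def2-SVP, at 298.15 K.

The first reaction's barrier in kcal/mol: electronic energy 89.1; with zero-point energy 84.6; enthalpy 85.1; free energy (harmonic, 1 atm) 83.8; free energy (low modes after Grimme, 1 M) 84.1.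

The barrier of the second reaction, kind by kind, in kcal/mol: 92.7 (electronic energy), 86.1 (with zero-point energy), 86.9 (enthalpy), 85.5 (free energy, harmonic, 1 atm), 85.4 (free energy, low modes after Grimme, 1 M).

Moving the standard state from 1 atm to 1 M leaves both free-energy barriers as they are: in each reaction one species goes in and one saddle point comes out. Apart from the standard state, the last step moves the first reaction's barrier by +0.3 and the second's by -0.1 kcal/mol: the low modes' treatment after Grimme.

The second reaction's barrier is the higher in both: by 3.6 kcal/mol in electronic energy and by 1.3 kcal/mol in free energy (low modes after Grimme, 1 M), a gap narrower by 2.3 kcal/mol. Step by step, the first reaction's barrier less the second's changes by +2.1 with zero-point energy, by -0.3 on the way to enthalpy, by +0.1 on the way to free energy and by +0.4 kcal/mol in the last step; a plus raises the first reaction's barrier against the second's. No other step moves the gap as far as zero-point energy does; in 81 of every 100 pairs of this kind (a hydrogen at the changing bonds in one reaction alone; both from one molecule to more than one) chosen as this one is, computed alike, in which one step leads at all, the same step leads. Adding zero-point energy moves the second reaction's barrier by -6.6 and the first reaction's by -4.5 kcal/mol: the second reaction's step is the lower.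

In the ring ether, C4-H4 sits on the methylene carbon C4, which stands between C14 and C3.

Before anything changes the first reaction has seven bonds to hydrogen as drawn, the second twelve. Above 2,500 cm-1 the first reaction has seven modes in the reactant and seven at the saddle point, the second twelve and eleven; in both the first count equals the number of bonds to hydrogen atoms; the second reaction has one such mode fewer at its saddle point and one bond to hydrogen that breaks, C4-H4; the first reaction has none fewer and none that breaks. The first reaction's zero-point step has +0.1 from the modes above 2,500 cm-1 and -4.6 kcal/mol from all other modes together, the second's -3.8 and -2.8 kcal/mol: the part of the modes above 2,500 cm-1 is the lower in the second reaction.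

The zero-point step is the lower where a hydrogen is among the atoms whose bonds form or break, as in 82 of 100 pairs of this kind; here every pair of the kind is counted, whichever step leads, and only the two zero-point steps are compared. In the second reaction one stretch of a bond to hydrogen, a mode above 2,500 cm-1, is there in the reactant and not at the saddle point: that of the bond that breaks; its zero-point energy comes off the barrier; all other modes together close again 1.8 kcal/mol of the gap of 3.9 kcal/mol that the modes above 2,500 cm-1 put between the two zero-point steps.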